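`CN(C)C(=O)C[CH2:6][C:1](=O)[N:5]=[N+:4]=[N-:3]>>CN(C)C(=O)C[CH2:6][N:5]=[C:1]=O.[N:4]#[N:3]`

`O=[C:1]([N:5]=[N+:4]=[N-:3])[CH2:6]CCc1ccccc1>>[N:3]#[N:4].O=[C:1]=[N:5][CH2:6]CCc1ccccc1`

Read from left to right, both reactions drawn here are of one class: each is a Curtius rearrangement.

Same in both: the reacting end is an acyl azide. The carbonyl carbon C1 carries its oxygen, the azide nitrogens N5, N4 and N3 in a chain bound through N5, and the methylene carbon C6. Labels and reacting atoms are identical across the two, so one account covers the dimethylcarbamoyl member and the benzyl member. One bond forms and two break: C6-N5 forms, C6-C1 breaks, N5-N4 breaks. C1-N5, drawn single in the azide, rises to a double bond. N4-N3 is drawn double in the azide and triple in the product. Products in each case: an isocyanate, with N5 bound to C6 and to C1, and C1 still bound to its oxygen, plus dinitrogen, made of N4 and N3.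

Now the one difference. C6 is bonded to a second methylene, and that carbon carries the changed group. In the dimethylcarbamoyl member this is a carbonyl carbon bearing a dimethylamino nitrogen; in the benzyl member it is a methylene bearing a phenyl ring. The group stands on no reacting atom and next to none: one methylene separates it from C6. It comes through unchanged into the isocyanate.

Each structure is optimised at B3LYP-D3(BJ)/def2-SVP, and the harmonic frequencies are computed on it at the same level; the numbers compared are barriers at B3LYP-D3(BJ)/def2-SVP in the gas phase; no lower barrier is named where the two lie within 1.0 kcal/mol; the two barriers have one kind of zero: the reactant at its lowest located minimum; 298.15 K and 1 atm, ideal gas, are the conditions of the free energies. In electronic energy the barrier is 38.7 kcal/mol for the dimethylcarbamoyl member and 36.3 kcal/mol for the benzyl member: the benzyl member has the lower one, by 2.4 kcal/mol. For the dimethylcarbamoyl member the barrier in free energy is 35.4 kcal/mol, for the benzyl member it is 32.6 kcal/mol; the benzyl member's is the lower by 2.8 kcal/mol. The dimethylcarbamoyl member's barrier moves by -3.3 kcal/mol from electronic energy to free energy, the benzyl member's by -3.7 kcal/mol; the gap, the benzyl member's barrier less the dimethylcarbamoyl member's, goes from -2.4 kcal/mol to -2.8 kcal/mol: a move of 0.4 kcal/mol. For the 297 pairs counted in this class, which 203 reactions make up, the median size of a barrier's move is 3.7 kcal/mol, that of a gap's move 0.4 kcal/mol; 0.6 kcal/mol or less holds for eight of ten gaps; counted over the 146 pairs whose gap is called in electronic energy: the same order in free energy in 126, the other order in none, too close to call in 20; the count holds this pair too. If a further pair of this class is in question, the gap in electronic energy stands for the gap in free energy, give or take 0.6 kcal/mol in eight cases of ten; a single barrier is another matter: its median move, 3.7 kcal/mol, is at least twice the gap's, 0.4 kcal/mol; the 0.6 kcal/mol comes from the spread of the gaps' moves and holds nothing of the error of the harmonic treatment. The gap of this pair moves by 0.4 kcal/mol, which lies within the 0.6 kcal/mol of eight in ten; the benzyl member has the lower barrier in electronic energy and in free energy alike: the order holds.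

How often such an estimate holds was counted on some computed cases of the class; for further cases it may hold less often.

With the geometries unchanged, a better level, ωB97M-V/def2-TZVP, gives electronic barriers of 30.2 kcal/mol for the dimethylcarbamoyl member and 28.0 kcal/mol for the benzyl member.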